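`FC(F)(F)[C:2]([CH:10]=[C:1]=[O:8])=[O:6].C1C[C:4](=[O:7])C1>>FC(F)(F)[C:2]1=[CH:10][C:1](=[O:8])[O:7][C:4]2(CCC2)[O:6]1`

`c1cc([C:2]([CH:10]=[C:1]=[O:8])=[O:6])ccn1.C1C[C:4](=[O:7])C1>>c1cc([C:2]2=[CH:10][C:1](=[O:8])[O:7][C:4]3(CCC3)[O:6]2)ccn1`

The pair shown is made of two reactions of a single class: each time, from left to right as drawn, a [4+2] cycloaddition of an alpha-oxoketene with a carbonyl compound to a 1,3-dioxin-4-one.

One group is all that separates the two drawings: the trifluoromethyl member has a trifluoromethyl group on C2, and the 4-pyridyl member has a 4-pyridyl group there. The left-hand side of each reaction holds two molecules. One is cyclobutanone, the partner common to both members, with its carbonyl carbon C4 and carbonyl oxygen O7. The other is the alpha-oxoketene, in which the ketone carbon C2 bears O6 and is joined through C10 to the ketene carbon C1, which bears O8. The right-hand side holds one molecule, with a new six-membered ring. That ring runs from C2 through C10, C1, O7, C4 and O6 back to C2. Two bonds form in both members: O6-C4 and C1-O7. C4 is now shared between the new ring and the four-membered ring. No pair of atoms bonded on the left comes apart on the right. C4-O7 drops to a single bond, as do O6-C2 and C10-C1, while C2-C10 rises to a double bond. The varied group therefore sits directly on an atom whose bonds change, on each side of the reaction. It is one atom away from O6, an end of a new bond, and the C1-O7 bond lies further off.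

Lower means further towards the negative; at 1.0 kcal/mol or less apart, two reaction energies are too close to call; what is compared throughout is the electronic reaction energy at B3LYP-D3(BJ)/def2-SVP; the structures of reactants and products were optimised once, in the gas phase, and both media use them; either member's reaction energy is a difference between the separate, relaxed molecules of the two sides: right-hand side less left-hand side.

The trifluoromethyl member has a reaction energy of -29.9 kcal/mol in the gas phase, the 4-pyridyl member one of -30.9 kcal/mol: a difference of 1.0 kcal/mol, too close to call.

In a conductor-like polarizable continuum model of toluene, -28.4 kcal/mol is computed as the reaction energy of the trifluoromethyl member, -29.7 kcal/mol as that of the 4-pyridyl member: a difference of 1.3 kcal/mol, and the 4-pyridyl member lies lower.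

Subtracting the trifluoromethyl member's reaction energy from the 4-pyridyl member's gives the energy of a formal exchange: the 4-pyridyl member's reaction forwards, the trifluoromethyl member's backwards.

From the gas phase to the conductor-like model of toluene, +1.5 kcal/mol is the shift of the trifluoromethyl member's reaction energy and +1.2 kcal/mol that of the 4-pyridyl member's: the difference goes from -1.0 kcal/mol to -1.3 kcal/mol, a change of 0.3 kcal/mol.

For this class the count runs over 824 pairs, which draw on 468 reactions: a pair's difference changes by a median of 0.3 kcal/mol, against 0.9 kcal/mol for a reaction energy alone, both as sizes; in eight pairs out of ten the change is 0.6 kcal/mol or less; 551 pairs can be ranked in the gas phase, and in the conductor-like model of toluene the ranking is unchanged in 524, reversed in none and lost, as too close, in 27; the pairs counted for the class include this pair.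

For one more pair from the class, the difference in the gas phase serves as the estimate in the conductor-like model of toluene, to within 0.6 kcal/mol eight times out of ten; the ranking is kept in 524 of 551 ranked pairs; for a single reaction energy the median shift is 0.9 kcal/mol: at least twice a difference's 0.3 kcal/mol; whether the continuum model is right in itself, these counts do not say.

Held against that rule, this pair's difference changes by 0.3 kcal/mol, within the rule's 0.6 kcal/mol; and a ranking is possible in the conductor-like model of toluene (the 4-pyridyl member lower) but not in the gas phase.

How often such an estimate holds was counted on some computed cases of the class; for further cases it may hold less often.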